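`C[CH2:8][CH2:3][O:6][C:9](C)=[O:1]>>C[CH:8]=[CH2:3].C[C:9](=[O:6])[OH:1]`

`C[C:9](=[O:1])[O:6][CH2:3][CH2:8]C#N>>C[C:9]([OH:1])=[O:6].N#C[CH:8]=[CH2:3]`

The two reactions drawn here belong to one class: read from left to right, each is an ester pyrolysis (syn elimination of an acid from a carboxylic or carbonic ester).

Both reactions start from an acetate ester with the same named atoms: carbonyl carbon C9 carries the double-bonded oxygen O1 and the single-bonded oxygen O6, O6 is joined to the methylene carbon C3, and C3 is joined to C8, which carries the hydrogen H8. The propyl member is propyl acetate; the 2-cyanoethyl member is 2-cyanoethyl acetate. In each, the H8-O1 bond forms, and the H8-C8 and C3-O6 bonds break. C8-C3 and O6-C9 each rise to a double bond, and C9-O1 drops to a single bond. At the transition state the reacting atoms form a ring of six atoms. The one group changed sits in the group on O6: C8 carries a methyl group in the propyl member and a cyano group in the 2-cyanoethyl member, directly on an atom that loses its bond to H8. Acetic acid forms in both, with propene from the propyl member and acrylonitrile from the 2-cyanoethyl member.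

Both members' barriers are counted from the reactant at its lowest located minimum; which barrier is the lower is said only for gaps over 1.0 kcal/mol; one set of geometries, from the gas phase, serves both media; the barriers are given in electronic energy, all of them at B3LYP-D3(BJ)/def2-SVP.

In the gas phase the calculation gives 49.2 kcal/mol for the propyl member and 42.2 kcal/mol for the 2-cyanoethyl member; the 2-cyanoethyl member's is the lower by 7.0 kcal/mol.

In a conductor-like polarizable continuum model of acetonitrile, the propyl member has a barrier of 49.1 kcal/mol and the 2-cyanoethyl member one of 40.8 kcal/mol; the 2-cyanoethyl member's is the lower by 8.3 kcal/mol.

The barriers move by -0.1 kcal/mol for the propyl member and by -1.4 kcal/mol for the 2-cyanoethyl member between the gas phase and the conductor-like model of acetonitrile; the 2-cyanoethyl member's barrier less the propyl member's makes a gap of -7.0 kcal/mol before the change and of -8.3 kcal/mol after, a move of 1.3 kcal/mol.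

For the 157 pairs counted in this class, which 169 reactions make up, by size, the median move is 0.6 kcal/mol for a barrier and 0.6 kcal/mol for a gap, and eight gaps of ten move by 1.4 kcal/mol or less; the order that is called in the gas phase, in 105 pairs, stands in the conductor-like model of acetonitrile in 99, is turned round in none and is too close to call in 6; this pair is one of those counted.

Turning to a further pair of the class, the gap in the conductor-like model of acetonitrile is estimated as the gap in the gas phase, plus or minus 1.4 kcal/mol in eight cases of ten; a barrier by itself moves by 0.6 kcal/mol in the median, no further than a gap (0.6 kcal/mol); none of these numbers says how accurate the continuum model is.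

This pair's own move of the gap, 1.3 kcal/mol, lies within the 1.4 kcal/mol that covers eight cases of ten; the pair's order holds: the 2-cyanoethyl member has the lower barrier in the gas phase and in the conductor-like model of acetonitrile.

How often such an estimate holds was counted on some computed cases of the class; for further cases it may hold less often.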